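Bonds to make in `[CH:6]#[N+:7][NH-:4].Fc1ccc([CH:9]=[O:3])cc1>>Fc1ccc([C@@H:9]2[NH:4][N:7]=[CH:6][O:3]2)cc1`: C6-O3 and N4-C9. No drawn bond is lost outright. O3-C9 drops to a single bond, and C6-N7 is drawn triple in `C#[N+][NH-]` and double in `Fc1ccc([C@@H]2NN=CO2)cc1`.

In `[CH:6]#[N+:7][NH-:4]`, C6 carries one hydrogen, N7 carries the formal plus charge, and N4 carries the formal minus charge and one hydrogen. N7 stands between C6 and N4, so the two ends that take new bonds are C6 and N4. In `[O:3]=[CH:9]c1ccc(F)cc1`, C9 carries one hydrogen and the benzene ring with fluorine opposite it, and O3 is double-bonded to C9. The new bonds pair C6 with O3 and N4 with C9. The ring that closes holds O3, C6, N7, N4 and C9, five atoms, with the fluorinated benzene ring attached at C9.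

Counting the drawn bonds at O3: two to C9 on the left, one to C9 and one to C6 on the right. Counting at C6: three to N7 and one to hydrogen on the left, two to N7, one to hydrogen and one to O3 on the right. In the drawing of the product N7 is neutral, and C6, N4 and C9 each keep their one hydrogen. The fluorine and the ring carbons keep every drawn bond.

The step drawn here, read from left to right, is a 1,3-dipolar cycloaddition of a nitrile imine to a carbonyl group.

Conventions before any numbers: what follows is electronic energy at B3LYP-D3(BJ)/def2-SVP in the gas phase wherever nothing else is named, with each barrier counted from the complex of the two partners. Also, charges are IAO charges and bond orders are Wiberg bond orders in the IAO basis.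

Along the path, the pairs to watch are C6 with O3 and N4 with C9: at 27% of the stretch of the path in which the bonds change the electronic energy at B3LYP-D3(BJ)/def2-SVP in the gas phase is 9.0 kcal/mol above the complex of the two partners, with C6-O3 at 2.25 Å (bond order 0.13), N4-C9 at 2.34 Å (0.17).

Where does the transition state lie on the way? The transition state lies at 44% of the stretch of the path in which the bonds change.

How high is it? The saddle point stands at a barrier of 11.6 kcal/mol in electronic energy above the complex of the two partners at B3LYP-D3(BJ)/def2-SVP in the gas phase. The second level gives a barrier of 12.3 kcal/mol in electronic energy above the complex of the two partners at ωB97M-V/def2-TZVP//B3LYP-D3(BJ)/def2-SVP in the gas phase.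

How far have the bonds come at the transition state? Judged by how far the bond changes have come at the transition state, 30% on average (under 40% early, over 60% late), the transition state is early; the per cent of the stretch says where it lies on the way, which is another measure. N4-C9 and C6-O3 are about equally far along at the transition state. The path has a single stage.

Now C6-O3 and N4-C9 again: at 97% of the stretch of the path in which the bonds change the electronic energy at B3LYP-D3(BJ)/def2-SVP in the gas phase is 32.8 kcal/mol below the complex of the two partners, with C6-O3 at 1.42 Å (bond order 0.98), N4-C9 at 1.64 Å (0.88).

At 97% of that stretch the path is not yet at its end: the energy there lies 6.0 kcal/mol above the minimum at the product end of the path. For the step as drawn, the calculation finds a reaction energy of -38.8 kcal/mol in electronic energy between the minima at the two ends of the path at B3LYP-D3(BJ)/def2-SVP in the gas phase.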